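Which bonds change in the step `CC(C)(C)/[C:3]([C:7](=[OH+])[CH:5]=[CH2:9])=[CH:8]\Cl>>CC(C)(C)[C:3]1=[C:7](O)[CH+:5][CH2:9][C@H:8]1Cl`, and what is its barrier? The step drawn here, read from left to right, is a Nazarov cyclisation.

C9-C8 is the one bond to be made. C9-C5 drops to a single bond, and C3-C8 drops to a single bond. The reactant is an open-chain cation, a protonated ketone: its carbonyl carbon, C7, is double-bonded to an oxygen that bears one hydrogen and the formal positive charge. C7 stands between two carbon-carbon double bonds. On one side is a vinyl group, in which C5 bears one hydrogen and C9 is the terminal methylene end with two hydrogens. On the other side is C3, which bears a tert-butyl group and is double-bonded to C8. C8 bears one hydrogen and one chlorine, and the chlorine stands on the same side of that double bond as the tert-butyl group. The two carbons to be joined, C9 and C8, are the outer ends of the two double bonds. The chain from C8 through C3, C7 and C5 to C9 counts five carbons, so the new bond closes a five-membered ring. In the product, C8 is a new stereocentre bearing its hydrogen and chlorine, and C9 is a ring methylene. A ring double bond links C3, with its tert-butyl group, to C7, which now bears a hydroxyl group. The formal positive charge stands on C5, which keeps its one hydrogen.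

Gas phase, electronic energies, barriers from the reactant at its lowest located minimum; the geometries come from B3LYP-D3(BJ)/def2-SVP. +0.2 kcal/mol: by so much this step's barrier moves from B3LYP-D3(BJ)/def2-SVP, 16.5 kcal/mol, to B3LYP-D3(BJ)/def2-TZVP, 16.7 kcal/mol. Its class, 73 steps computed alike, has a median of -0.4 kcal/mol for that change, with eight of ten from -1.4 kcal/mol to +0.2 kcal/mol: this step lies at the upper edge of that span. Between B3LYP-D3(BJ)/def2-SVP and B3LYP-D3(BJ)/def2-TZVP the class's median move is small, -0.4 kcal/mol: on a next step of this class computed alike it is the allowance that counts: 1.0 kcal/mol around the barrier at B3LYP-D3(BJ)/def2-SVP with the median added, as in eight of ten or more of these steps. For this step too the sum came within the allowance: 16.1 kcal/mol, 0.6 kcal/mol from its barrier at B3LYP-D3(BJ)/def2-TZVP; taken as it is, the barrier at B3LYP-D3(BJ)/def2-SVP misses that at B3LYP-D3(BJ)/def2-TZVP by 0.2 kcal/mol; this step is itself among the 73 steps counted.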